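Before any energy, class, look at what sits on the reacting atoms: `CC[CH:9]=[N+:8]=[N-:4].COC[C:1]#[C:6]C>>CC[C@H:9]1[N:8]=[N:4][C:1](COC)=[C:6]1C`. On the left, C9 carries an ethyl group and one hydrogen, and it is bonded to N8, which is bonded in turn to the terminal N4. N8 bears the formal plus charge and N4 the formal minus charge. In the other molecule, C1 carries a methoxymethyl group and C6 a methyl group. Which bonds must form? C9-C6 and N4-C1, two new bonds, and these close a ring of five atoms: C9, N8, N4, C1 and C6. C6-C1 is drawn triple on the left and double on the right, and C9-N8 is drawn double on the left and single on the right.

As drawn, from left to right, this step is a 1,3-dipolar cycloaddition of a diazo compound to an alkyne.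

So what is the barrier of this step? How many numbers can one saddle point carry, and which kind of energy stands behind each? Let us take them one by one, beginning with the bare electronic energy. What follows is electronic energy at ωB97M-V/def2-TZVP on geometries from B3LYP-D3(BJ)/def2-SVP in the gas phase, with each barrier counted from the separated molecules, wherever nothing else is named. On that footing the step has a barrier of 14.9 kcal/mol at ωB97M-V/def2-TZVP//B3LYP-D3(BJ)/def2-SVP in the gas phase, in electronic energy, above the separated molecules.

What happens with zero-point energy? Counted in, it gives the step a barrier of 16.1 kcal/mol at ωB97M-V/def2-TZVP//B3LYP-D3(BJ)/def2-SVP in the gas phase, in electronic energy with zero-point energy, above the separated molecules. And enthalpy? There you read a barrier of 15.5 kcal/mol at ωB97M-V/def2-TZVP//B3LYP-D3(BJ)/def2-SVP in the gas phase, in enthalpy, above the separated molecules. Next comes free energy, with every vibration treated as harmonic, and here you meet a barrier of 29.5 kcal/mol at ωB97M-V/def2-TZVP//B3LYP-D3(BJ)/def2-SVP in the gas phase, in free energy (harmonic, 1 atm), above the separated molecules.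

What about the soft vibrations? The treatment of low modes after Grimme gives each vibration an entropy between that of a harmonic oscillator and that of a free rotor, the softer the vibration the closer to the rotor, while zero-point energy and enthalpy stay harmonic. With that treatment the step carries a barrier of 29.6 kcal/mol at ωB97M-V/def2-TZVP//B3LYP-D3(BJ)/def2-SVP in the gas phase, in free energy (low modes after Grimme, 1 atm), above the separated molecules.

The last setting on our list is the standard state. Harmonic free energy now gives a barrier of 27.6 kcal/mol at ωB97M-V/def2-TZVP//B3LYP-D3(BJ)/def2-SVP in the gas phase, in free energy (harmonic, 1 M), above the separated molecules. The treatment after Grimme gives a barrier of 27.7 kcal/mol at ωB97M-V/def2-TZVP//B3LYP-D3(BJ)/def2-SVP in the gas phase, in free energy (low modes after Grimme, 1 M), above the separated molecules.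

Where does the step lead? The step shows a reaction energy of -55.4 kcal/mol at ωB97M-V/def2-TZVP//B3LYP-D3(BJ)/def2-SVP in the gas phase, in electronic energy, between the minima at the two ends of the path. The path also has a reaction energy of -52.1 kcal/mol at B3LYP-D3(BJ)/def2-SVP in the gas phase, in electronic energy, between the minima at the two ends of the path.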